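`C[C:9]([CH:1]=[CH2:5])=[CH2:2].CN(C)C(=O)[CH:7]=[CH2:8]`

Six carbon atoms make up the ring in which the bonds change at the saddle point: C1, C5, C8, C7, C2 and C9. Four of them come from the diene `C=CC(=C)C`, which reacts in its s-cis form, and two from the alkene carbons of `C=CC(=O)N(C)C`. The approach is the exo one.

What must happen inside this ring? The labelled reaction is `C[C:9]([CH:1]=[CH2:5])=[CH2:2].CN(C)C(=O)[CH:7]=[CH2:8]>>CN(C)C(=O)[C@@H:7]1[CH2:2][C:9](C)=[CH:1][CH2:5][CH2:8]1`. C5-C8 forms and C2-C7 forms, so the two molecules are joined at both ends. C5-C1 drops to a single bond, C9-C2 drops to a single bond, and C8-C7 drops to a single bond. C1-C9 rises to a double bond. The product `C[C:9]1=[CH:1][CH2:5][CH2:8][C@H:7](C(=O)N(C)C)[CH2:2]1` carries the methyl group on C9 and the dimethylamide group on C7, with C2 standing between these two carbons.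

At which level were the structures found? The saddle point and the minima on both sides were optimised at B3LYP-D3(BJ)/def2-SVP in the gas phase; every other level is a single point on those structures. A convention is needed from here on: unless something else is named, an energy here is an electronic energy at B3LYP-D3(BJ)/def2-SVP in the gas phase, and a barrier is counted from the separated molecules.

How high is the climb at the level of the optimisation itself? The calculation gives a 10.7 kcal/mol barrier in electronic energy above the separated molecules at B3LYP-D3(BJ)/def2-SVP in the gas phase.

What does another functional with the same basis set give? The calculation gives an 8.6 kcal/mol barrier in electronic energy above the separated molecules at PBE0-D3(BJ)/def2-SVP//B3LYP-D3(BJ)/def2-SVP in the gas phase. For the next functional it gives a 14.2 kcal/mol barrier in electronic energy above the separated molecules at ωB97M-V/def2-SVP//B3LYP-D3(BJ)/def2-SVP in the gas phase. Where functional and basis set both change, it gives a 17.8 kcal/mol barrier in electronic energy above the separated molecules at ωB97X-D/def2-TZVP//B3LYP-D3(BJ)/def2-SVP in the gas phase.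

What does the step give back once the ring is closed? At the geometry's own level the calculation gives a reaction energy of -47.4 kcal/mol in electronic energy between the separate, relaxed molecules of the two sides at B3LYP-D3(BJ)/def2-SVP in the gas phase. In the same order of levels as above, it then gives a reaction energy of -57.9 kcal/mol in electronic energy between the separate, relaxed molecules of the two sides at PBE0-D3(BJ)/def2-SVP//B3LYP-D3(BJ)/def2-SVP in the gas phase. Next comes a reaction energy of -55.1 kcal/mol in electronic energy between the separate, relaxed molecules of the two sides at ωB97M-V/def2-SVP//B3LYP-D3(BJ)/def2-SVP in the gas phase. The remaining level yields a reaction energy of -48.1 kcal/mol in electronic energy between the separate, relaxed molecules of the two sides at ωB97X-D/def2-TZVP//B3LYP-D3(BJ)/def2-SVP in the gas phase.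

How much does the barrier move against the geometry's own level, and which way? According to the calculation, going from B3LYP-D3(BJ)/def2-SVP to PBE0-D3(BJ)/def2-SVP//B3LYP-D3(BJ)/def2-SVP, in electronic energy in the gas phase, lowers the barrier, counted from the separated molecules, by 2.1 kcal/mol. By the same count, going from B3LYP-D3(BJ)/def2-SVP to ωB97M-V/def2-SVP//B3LYP-D3(BJ)/def2-SVP, in electronic energy in the gas phase, raises the barrier, counted from the separated molecules, by 3.6 kcal/mol. Finally, going from B3LYP-D3(BJ)/def2-SVP to ωB97X-D/def2-TZVP//B3LYP-D3(BJ)/def2-SVP, in electronic energy in the gas phase, raises the barrier, counted from the separated molecules, by 7.2 kcal/mol.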